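`c1ccc([C:2]2=[C:1](c3ccncc3)[C:4](=[O:8])[C:9](=[O:10])[O:7]2)cc1`

Which bonds have to be broken and made in this step, and what stands on each side of it?

The two bonds at stake are O7-C9 and C9-C4, in the step as drawn here: `c1ccc([C:2]2=[C:1](c3ccncc3)[C:4](=[O:8])[C:9](=[O:10])[O:7]2)cc1>>[O+:10]#[C-:9].c1ccc([C:2](=[O:7])[C:1](c2ccncc2)=[C:4]=[O:8])cc1`. The step drawn here, read from left to right, is a loss of carbon monoxide from a furan-2,3-dione to an alpha-oxoketene.

On the left stands one molecule, `[O:10]=[C:9]1[O:7][C:2](c2ccccc2)=[C:1](c2ccncc2)[C:4]1=[O:8]`. Its five-membered ring runs O7, C2, C1, C4, C9 and back to O7. C2 and C1 share the double bond of that ring. C2 carries a phenyl ring, and C1 carries a pyridine ring, joined through the ring carbon opposite the nitrogen. C4 bears O8 as a carbonyl group, and C9 bears O10 in the same way. C9 is joined to three atoms: C4, O7 and O10.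

On the right stand two molecules. One is `[C-:9]#[O+:10]`, made of C9 and O10 alone, with a triple bond drawn between them, a formal negative charge on C9 and a formal positive charge on O10. The other is `[O:8]=[C:4]=[C:1]([C:2](=[O:7])c1ccccc1)c1ccncc1`, an open chain. O7-C9 breaks and C9-C4 breaks, and the ring is gone. No new bond joins two atoms that were apart on the left. O7-C2 rises to a double bond, which makes C2 a carbonyl carbon with its phenyl ring. C1-C2 drops to a single bond. C4-C1 rises to a double bond. On the product side C4 has two double bonds, one to C1 and one to O8, and that is the ketene unit.

Only the level of the energy changes: the geometries are those of B3LYP-D3(BJ)/def2-SVP; all energies are electronic energies in the gas phase; by reaction energy is meant the difference between the separate, relaxed molecules of the two sides. From B3LYP/def2-SVP to B3LYP-D3(BJ)/def2-SVP this step's reaction energy goes from 21.0 kcal/mol to 24.9 kcal/mol; that is a shift of +3.9 kcal/mol. Among the 350 steps counted for this class, the same change of level shifts the reaction energy by +3.0 kcal/mol in the median, by +2.6 kcal/mol to +3.2 kcal/mol in eight of ten; among those counted, this step lies over that span. Given a further step of the class, add 3.0 kcal/mol to its reaction energy at B3LYP/def2-SVP to estimate the one at B3LYP-D3(BJ)/def2-SVP, with a margin of 0.4 kcal/mol, as far as that span reaches from the median; such a margin covers the move from one level to the other and says nothing of the error left at the second. Worked on this step, 21.0 kcal/mol plus 3.0 kcal/mol makes 24.0 kcal/mol, against 24.9 kcal/mol at B3LYP-D3(BJ)/def2-SVP; the difference, 0.9 kcal/mol, is outside the margin. With the geometries unchanged, a better level, ωB97M-V/def2-TZVP, gives this step a reaction energy of +17.0 kcal/mol.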